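Here is my reaction, `Brc1ccc(-c2cc[c:7]([N+:4]#[C-:6])cc2)cc1>>Brc1ccc(-c2cc[c:7]([C:6]#[N:4])cc2)cc1`: what has to happen at the reacting atoms, and how high is the barrier?

Two bonds change: C7-C6 forms, and C7-N4 breaks. Everything else we can work out from the drawing, so let us read it slowly.

Begin on the left of the arrow. C7 is a carbon of a benzene ring, and in the reactant it carries N4. N4 is triple-bonded to C6, and C6 is the terminal atom of the group. As drawn, N4 bears a formal plus charge and C6 a formal minus charge. This is an isocyano group, attached to the ring through its nitrogen.

Now look to the right of the arrow. C7 carries C6, C6 is triple-bonded to N4, and N4 is now the terminal atom. This is a cyano group, attached to the ring through its carbon, and the drawing shows no formal charges on it.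

Notice what stays the same. A carbon-nitrogen triple bond is drawn on both sides, so C6 and N4 remain partners throughout. What differs is which end of that pair holds on to C7. The rest of the molecule is untouched. The ring bearing C7 stays linked, through the carbon opposite C7, to a second benzene ring, and that second ring keeps its bromine on the carbon opposite the link. No atom comes in from outside and none leaves, so reactant and product are isomers, and a single molecule is all this step involves.

So how high is the pass between these two structures?

Energies are electronic, at B3LYP-D3(BJ)/def2-SVP; the barrier is counted from the minimum at the reactant end of the path; each number in a solvent rests on single points at the gas-phase geometries and is set against the gas phase; 0.5 kcal/mol or less counts as about the same. For this exchange of ends, the calculation finds a barrier of 42.0 kcal/mol in the gas phase. For acetonitrile, the conductor-like model raises the barrier by 0.2 kcal/mol; SMD lowers it by 0.6 kcal/mol: the first counts as about the same as in the gas phase. For toluene, the conductor-like model raises the barrier by 0.1 kcal/mol; SMD lowers it by 0.3 kcal/mol: both count as about the same as in the gas phase. Acetonitrile and toluene leave the barrier about where the other does, 0.1 kcal/mol apart, both in the conductor-like model. The charges are IAO charges. The labelled atoms are the ring carbon C7 and the nitrogen N4 and carbon C6 of the group it carries, and at them C7-C6 forms and C7-N4 breaks. The labelled atoms bear about as much charge, whatever its sign, at the transition state as at the reactant end of the path. Of every 100 steps computed alike whose labelled atoms bear about as much charge, signs aside, at the transition state, acetonitrile in the conductor-like model lowers the barrier in 51, leaves it about the same in 33 and raises it in 16: this step is one of the 33 with about the same barrier; in SMD acetonitrile lowers this step's barrier.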